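`CC(C)/[CH:6]=[N+:7](\C)[CH2-:8].C[C:3]#[CH:2]`

Start with the ylide. In `[CH2-:8]/[N+:7](C)=[CH:6]/C(C)C` the nitrogen N7 carries a methyl group and a formal positive charge, and it is joined to two further carbons. C6 is double-bonded to N7 and holds one hydrogen and an isopropyl group. C8 is the methylene end, and the formal negative charge is drawn on it.

The other partner is a terminal alkyne. C2 holds one hydrogen, and C3 holds the group that changes from member to member. That partner is `C#CC` in the methyl member, `C#CCl` in the chloro member, `C#CBr` in the bromo member and `C#COC` in the methoxy member.

Drawn out for the methyl member, the reaction is `CC(C)/[CH:6]=[N+:7](\C)[CH2-:8].C[C:3]#[CH:2]>>CC(C)[C@@H:6]1[N:7](C)[CH2:8][CH:2]=[C:3]1C`. C6 bonds to C3 and C8 bonds to C2, so two bonds form, and the atoms C6, N7, C8, C2 and C3 close into a five-membered ring. C6-N7 drops to a single bond, and the triple bond between C3 and C2 ends up as the double bond of the ring. The methyl member's product is `C[C:3]1=[CH:2][CH2:8][N:7](C)[C@H:6]1C(C)C`, with the methyl group still on the nitrogen, the isopropyl group on C6 and the varied group on the double bond at C3. All four members are drawn the same way, and in each of them the reacting atoms form a ring of five atoms at the transition state.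

What differs sits in one place. The varied group stands directly on C3, one of the two carbons that take a new bond, and C3 is the carbon that meets C6 with its isopropyl group. C2 keeps its hydrogen in all four. The chloro and bromo members put a halogen atom on C3. The methyl member puts a carbon there, and the methoxy member puts an oxygen there that carries a methyl group of its own. The ylide is the same in every member.

The forecaster reasoned that the ylide would act as an electron-rich partner. The forecaster thought that the barrier would depend on how low the empty orbital of the alkyne would sit. A halogen on C3 should withdraw electron density and should lower that empty orbital. The forecaster argued that bromine should do this better than chlorine because of its greater polarizability. The forecaster expected that the bromo member would have the lowest barrier, with the chloro member a little above it. A methyl group should act as a mild donor and should slightly raise the empty orbital. The methyl member should then be slower than either halide member. The forecaster reasoned that the methoxy group would push electron density onto C2 and would raise the empty orbital. The anionic end at C8 would then have to attack an enriched carbon. The forecaster judged that this mismatch would give the methoxy member the highest barrier by a clear margin.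

Now to the calculation. What follows is electronic energy at ωB97M-V/def2-TZVP on geometries from B3LYP-D3(BJ)/def2-SVP in the gas phase, with each barrier counted from the separated molecules, wherever nothing else is named. The blind forecast that the barriers would rise in the order the bromo member, the chloro member, the methyl member and the methoxy member does not hold: in rising order of the barrier in electronic energy above the separated molecules at ωB97M-V/def2-TZVP//B3LYP-D3(BJ)/def2-SVP in the gas phase: the bromo member, -2.2 kcal/mol, and the methoxy member, -2.0 kcal/mol, and the chloro member, -1.7 kcal/mol, about the same; the methyl member, 1.1 kcal/mol. Across the series that leaves a range of 3.3 kcal/mol between the lowest and the highest value of the barrier in electronic energy above the separated molecules at ωB97M-V/def2-TZVP//B3LYP-D3(BJ)/def2-SVP in the gas phase in the series.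

A bench chemist asks next about the whole step. What does the trip from the two partners to the ring come to in each member? In rising order of the reaction energy in electronic energy between the separate, relaxed molecules of the two sides at ωB97M-V/def2-TZVP//B3LYP-D3(BJ)/def2-SVP in the gas phase: the methoxy member, -103.9 kcal/mol; the chloro member, -100.4 kcal/mol, and the bromo member, -99.5 kcal/mol, about the same; the methyl member, -91.6 kcal/mol.

Then the saddle point itself. How far have the two new bonds come there? The bond orders are of Wiberg's kind, in the IAO basis and the charges are IAO charges, at B3LYP-D3(BJ)/def2-SVP. The transition state is early in all four members. Starting from the methylene end, in rising order of the share of its change in bond order that C8-C2 has made at the transition state: the bromo member, 10%, and the methoxy member, 11%, and the chloro member, 12%, about the same; the methyl member, 19%. At C3, C6-C3 has made 17% of its change in bond order at the transition state of the methyl member, and C6-C3 has made 13% of its change in bond order at the transition state of the chloro member. C6-C3 has made 11% of its change in bond order at the transition state of the bromo member, and C6-C3 has made 12% of its change in bond order at the transition state of the methoxy member. C6-C3 and C8-C2 are about equally far along at the transition state of the chloro member, and at the transition state of the bromo member, C6-C3 and C8-C2 are about equally far along. C6-C3 and C8-C2 are about equally far along at the transition state of the methoxy member.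

Last come the charges, read member against member. The varied group stands on C3, and that carbon is the place to begin. In rising order of the charge on C3 at the transition state: the bromo member, -0.21 e; the chloro member, -0.15 e; the methyl member, -0.07 e; the methoxy member, 0.11 e. Its neighbour C2 is the carbon that takes the methylene end. In rising order of the charge on C2 at the transition state: the methoxy member, -0.35 e; the methyl member, -0.26 e, and the chloro member, -0.25 e, and the bromo member, -0.24 e, about the same. On the ylide, the calculation places -0.17 e on C6 at the transition state of the methyl member and -0.31 e on C8. Beside that stand -0.17 e on C6 at the transition state of the chloro member and -0.34 e on C8. Then come -0.17 e on C6 at the transition state of the bromo member and -0.34 e on C8. Next to these stand -0.17 e on C6 at the transition state of the methoxy member and -0.33 e on C8.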